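`C=[CH:1][C:13](C)(OC[CH:10]=[O:9])[OH:11]` is the starting structure of the first reaction, and `C[C:7](=[O:14])[C:3](C)(O)[O:4]O` is that of the second. Both are open chains, and each has a carbon that carries a methyl group and a hydroxyl group.

In the structure with the vinyl group, that carbon is C13. The vinyl group is attached to it through its inner carbon, C1, and the fourth substituent on C13 is an ether oxygen. The hydroxyl group on C13 has O11 as its oxygen and H11 as its hydrogen. From the ether oxygen the chain runs through a methylene group to an aldehyde group, whose carbon is C10 and whose oxygen is O9. Two atoms therefore stand between C13 and C10 in the chain.

The product of the first reaction is `C=[CH:1][CH:10](CO[C:13](C)=[O:11])[OH:9]`. In this structure C1 is bonded to C10, and C10 carries a hydroxyl group made up of O9 and the former H11. C13 has become the carbon of an ester group: it holds the methyl group, the ether oxygen and a double bond to O11. C10-C1 forms and C13-C1 breaks, which carries the vinyl group from C13 to C10. O11-H11 breaks and O9-H11 forms, which carries H11 from one oxygen to the other. C13-O11 rises to a double bond, and C10-O9 drops to a single bond. The carbon-carbon double bond of the vinyl group stands in the drawing on both sides, and the ether oxygen stays bonded to C13 and to the methylene group. At the transition state the reacting atoms form a ring of six atoms: C1, C13, O11, H11, O9 and C10.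

In the structure with the hydroperoxy group, the carbon with the methyl group and the hydroxyl group is C3. The hydroperoxy group is bound to C3 through O4. The neighbouring carbon, C7, belongs to a ketone group, with a methyl group of its own and a double bond to O14.

The product of the second reaction is `C[C:7]1([O:4]O)[O:14][C:3]1(C)O`, an epoxide. C3, C7 and O14 make up a ring of three atoms. C7 holds its methyl group and the hydroperoxy group, bound through O4, while C3 keeps its methyl group and its hydroxyl group. C7-O4 forms and C3-O4 breaks, which carries the hydroperoxy group from C3 to C7. C3-O14 forms and closes the ring, and C7-O14 drops to a single bond. The two carbons stay bonded to each other throughout, and the oxygen-oxygen bond of the hydroperoxy group stays in place. At the transition state the reacting atoms form a ring of four atoms: C3, O4, C7 and O14.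

The two schemes share one motif: in each a group passes from one carbon to another, and in each a carbon-oxygen double bond of the start is a single bond at the end. The drawings also part in several ways. The first reaction ends in an open chain, the second in a ring. The group that travels is bound through carbon in the first reaction and through oxygen in the second. In the first reaction two bonds form and two break; in the second two form and one breaks. Among the changing bonds of the first reaction, two join carbon to carbon, two join carbon to oxygen and two join oxygen to hydrogen. Every changing bond of the second reaction joins carbon to oxygen.

Side by side, one or more of the bonds that form or break in the first reaction end at a hydrogen atom, in the second reaction none does; both start from one molecule and end as one; the two are paired because their electronic barriers lie within 5.0 kcal/mol, their heavy atoms within three, they share no molecule and are not of one class.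

In the starting structure of the first reaction, hydrogens sit on the vinyl group, the methyl group, the methylene group, the aldehyde group and the hydroxyl group. Of these, H11 is the one that moves. In the starting structure of the second reaction, hydrogens sit on the two methyl groups, the hydroxyl group and the hydroperoxy group, and each stays on the atom that bears it.

The level is ωB97M-V/def2-TZVP on geometries from B3LYP-D3(BJ)/def2-SVP in the gas phase throughout; each barrier is counted from the minimum at the reactant end of the path. Zero-point and thermal terms come from a frequency calculation at B3LYP-D3(BJ)/def2-SVP, at 298.15 K.

For the first reaction, in kcal/mol: 47.3 in electronic energy, 44.8 with zero-point energy, 44.0 as an enthalpy, 46.2 as a free energy (harmonic, 1 atm), 45.8 as a free energy (low modes after Grimme, 1 M).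

The second reaction's barrier in kcal/mol: electronic energy 46.9; with zero-point energy 45.9; enthalpy 45.3; free energy (harmonic, 1 atm) 46.8; free energy (low modes after Grimme, 1 M) 46.5.

Moving the standard state from 1 atm to 1 M leaves both free-energy barriers as they are: in each reaction one species goes in and one saddle point comes out. What is left of the last step once the standard state is set aside, about -0.5 in the first reaction and about -0.4 kcal/mol in the second, is the low modes' treatment after Grimme.

The two barriers lie within 1.0 kcal/mol of each other at both ends of the series, in electronic energy and in free energy (low modes after Grimme, 1 M). Step by step, the first reaction's barrier less the second's changes by -1.5 with zero-point energy, by -0.2 on the way to enthalpy, by +0.7 on the way to free energy and by -0.1 kcal/mol in the last step: together -1.1 kcal/mol, from +0.4 kcal/mol in electronic energy to -0.7 kcal/mol in free energy (low modes after Grimme, 1 M); a plus raises the first reaction's barrier against the second's. Of the four steps zero-point energy moves the gap most; in 74 of every 100 pairs of this kind (a hydrogen at the changing bonds in one reaction alone; both from one molecule to one) chosen as this one is, computed alike, in which one step leads at all, the same step leads; the parts of zero-point energy and of the step to free energy have opposite signs. With zero-point energy the first reaction's barrier changes by -2.5 and the second reaction's by -1.0 kcal/mol: the lower step is the first reaction's.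

The bond O11-H11, which breaks, sits in the hydroxyl group on C13, the carbon that also carries the vinyl group in the starting structure.

Before anything changes the first reaction has ten bonds to hydrogen as drawn, the second eight. Above 2,500 cm-1 the first reaction has ten modes in the reactant and nine at the saddle point, the second eight and eight; in both the first count equals the number of bonds to hydrogen atoms; the first reaction has one such mode fewer at its saddle point and one bond to hydrogen that breaks, O11-H11; the second reaction has none fewer and none that breaks. The modes above 2,500 cm-1 move the first reaction's barrier by -4.9 and the second's by -1.0 kcal/mol: the first reaction's part is the lower; all other modes together move the first's by +2.4 and the second's by 0.0 kcal/mol. As in 79 of 100 pairs of this kind, the reaction with a hydrogen among the atoms whose bonds form or break has the lower zero-point step; this share is counted over all pairs of the kind, and asks only which zero-point step is the lower. The modes above 2,500 cm-1 are the stretches of the bonds to hydrogen; in the first reaction the hydrogen whose bond breaks has no such stretch at the saddle point, and that stretch's zero-point energy comes off the barrier; all other modes together close again 2.4 kcal/mol of the gap of 3.9 kcal/mol that the modes above 2,500 cm-1 put between the two zero-point steps.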